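`[Pd+:3]<-1([C@H:2](C(OC)=O)[CH2:1]c2c(ccc(-c3nc(O)c(c(n3)C(O)=O)O)c2)C)<-[P:4](C)(CCC[P:5]1(C)C)C>>[PdH+:3]<-1<-2(<-[CH:2](=[CH:1]2c2c(C)ccc(-c3nc(C(=O)O)c(O)c(O)n3)c2)C(OC)=O)<-[P:4](C)(C)CCC[P:5]1(C)C` shows the whole step. The walk begins at the far end of the drawing, at a pyrimidine ring with two ring nitrogens, two hydroxyl groups on neighbouring carbons and a carboxylic acid group on the next carbon. The carbon between the ring nitrogens joins a benzene ring, which carries a methyl group opposite that link. The next ring carbon along, beside the methyl group, holds C1. C1 carries H1 and one other hydrogen, and it is bonded to C2. C2 carries a methyl ester and one hydrogen, and it is the carbon attached to Pd3. An arrow in the drawing marks a ligand atom that lends electrons to the metal, and neighbouring carbons with arrows are held side-on as one unit. In the starting complex Pd3 carries bis(dimethylphosphino)propane. Its chain of three carbons closes a six-membered ring with P4, P5 and Pd3. The step is the loss of a beta hydrogen from a cationic palladium alkyl to the metal. In the drawing Pd3-H1 forms while C1-H1 breaks; C1 joins Pd3 as part of the bound alkene. The source of both geometries and energies is OrbMol v2, a neural network potential. The drawing leaves several matters open. Does Pd3 already reach toward the chain before the step? The drawing omits it, but at the start H1 and C1 are already held by Pd3, an agostic contact. Which atoms face each other across Pd3? On Pd3, C2 lies opposite P5 at the start and the former H1 opposite P4 at the end, and no rearranged form was examined. How do the ester and the aryl ring lie on the new alkene? The bound alkene ends with its two groups on opposite sides of the double bond. What is the overall charge of the complex? The system bears one positive charge in all, with no counterion. The shape at each point comes first, starting with the moving hydrogen. C1-H1 passes from 1.18 Å before the step to 1.73 Å at the transition state, and Pd3-H1 goes from 1.59 Å in the transition state to 1.57 Å after the step. The two carbons of the chain follow. Before the step Pd3-C1 is 2.33 Å, at the transition state 2.29 Å, and before the step Pd3-C2 is 2.06 Å, at the saddle point 2.16 Å, after the step 2.29 Å. C2-C1 comes to 1.41 Å in the transition state, against 1.50 Å before the step and 1.37 Å after the step. The phosphorus atoms complete the picture around the metal. Pd3-P4 goes from 2.25 Å before the step to 2.32 Å at the saddle and to 2.36 Å after the step, while Pd3-P5 moves from 2.34 Å through 2.27 Å in the transition structure to 2.23 Å. At the saddle point the angle P5-Pd3-H1 is 85°, after the step 74°. The energies rest on the following basis. OrbMol v2 approximates ωB97M-V/def2-TZVPD; a small network taught at this level on similar steps corrected its electronic energies. Zero-point energy is missing from the electronic energies, and a hydrogen moves in this step. Gas-phase electronic energy is meant, counted from the first minimum, unless noted. The step demands a climb of 6.0 kcal/mol in electronic energy to the saddle point and a free energy barrier of 4.8 kcal/mol at 298 K and one atmosphere (Grimme's treatment of low modes). One starting conformer lies behind the barrier. The second minimum sits 3.7 kcal/mol above the first in electronic energy, and in free energy at 298 K, end minus start is 3.3 kcal/mol. The thermal terms were taken from the uncorrected potential. One barrier of the step, forward or back, is near the error of the method.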